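The forecaster pictured two carbonyl groups closing onto each other in a thermal cycloaddition. Partner A is `C[C:8](N)=[O:1]`, which bears O1 and C8, and partner B is `[O:6]=[CH:9]O`, which bears O6 and C9. C8 and O1 make up the carbonyl of partner A, and C8 also carries a methyl and an amino group. C9 and O6 make up the carbonyl of partner B, and C9 also carries a hydrogen and a hydroxyl group. The product is drawn with a four-membered ring of two carbons and two oxygens. C8-O6 and O1-C9 close as new bonds, and C8-O1 and C9-O6 each drop to a single bond.

The forecaster reasoned that this pairing of two pi bonds would be orbitally unfavourable. It judged the height of the barrier from forbidden four-membered ring closures between heteroatom pi bonds. The forecaster reasoned that the nitrogen lone pair would push electron density onto O1. It expected C9 to be the most electrophilic carbon present, with a hydroxyl in place of a donating amino group. It judged C8 a poor electrophile and O6 a weak nucleophile. It concluded that O1-C9 should be the leading bond at the transition state, and that C8-O6 should stay the long one. The forecaster expected the step to run uphill because the new ring would cost energy and C8 would give up the stabilisation it enjoyed as a trigonal centre. It concluded that the transition state should be late.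

The saddle point in the calculation has a single imaginary frequency of 666i cm-1, and the path has a single stage. The reacting atoms there form a ring of four atoms. Start with the bond from the carbon of partner A to the oxygen of partner B. The optimised structure has C8-O6 measuring 1.97 Å at the transition state. The forecast of 2.02 Å for C8-O6 is 0.05 Å longer than the calculated value and counts as a hit. Across the ring sits the other new bond, from O1 of partner A to C9 of partner B. The same structure has O1-C9 measuring 1.63 Å. The forecast of 1.74 Å for O1-C9 is 0.11 Å longer than the calculated value and counts as a hit. For comparison, the ring bonds come to C8-O6 measuring 1.47 Å at the product end of the path and O1-C9 measuring 1.42 Å. Watch the atoms move across the saddle point: of the stretching of the two forming bonds in the imaginary mode, C8-O6 makes up 52%.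

Now the cost of getting there. Unless something else is named, an energy here is an electronic energy at ωB97M-V/def2-TZVP on geometries from B3LYP-D3(BJ)/def2-SVP in the gas phase, and a barrier is counted from the separated molecules. Among the frontier orbitals of the separate partners, the gap from the HOMO of partner A to the LUMO of partner B at B3LYP-D3(BJ)/def2-SVP, 6.7 eV, is smaller than the gap from the HOMO of partner B to the LUMO of partner A at B3LYP-D3(BJ)/def2-SVP, 8.7 eV. The outlay for bending the molecules can be read partner by partner. Partner A asks for 15.2 kcal/mol of electronic energy to distort partner A into its transition-state shape at B3LYP-D3(BJ)/def2-SVP in the gas phase. Partner B asks for 27.0 kcal/mol of electronic energy to distort partner B into its transition-state shape at B3LYP-D3(BJ)/def2-SVP in the gas phase. The 15.2 kcal/mol of electronic energy to distort partner A, the 27.0 kcal/mol of electronic energy to distort partner B and the electronic interaction energy of -0.5 kcal/mol between them add up to the barrier of 41.7 kcal/mol in electronic energy above the separated molecules at B3LYP-D3(BJ)/def2-SVP in the gas phase. The reference figure for the climb is a barrier in electronic energy above the separated molecules at ωB97M-V/def2-TZVP//B3LYP-D3(BJ)/def2-SVP in the gas phase that comes to 41.1 kcal/mol. The blind forecast of 43.0 kcal/mol for the barrier in electronic energy above the separated molecules at ωB97M-V/def2-TZVP//B3LYP-D3(BJ)/def2-SVP in the gas phase lies 1.9 kcal/mol over the calculated value and counts as a hit.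

Bonding at the saddle point comes next, and the charges are IAO charges and the bond orders are of Wiberg's kind, in the IAO basis, at B3LYP-D3(BJ)/def2-SVP. The two new bonds show a bond order of 0.28 for C8-O6 at the transition state and a bond order of 0.59 for O1-C9. The two old carbonyl bonds show a bond order of 1.13 for C8-O1 and a bond order of 1.25 for C9-O6. Between the molecules, partner A has given up 0.23 e of charge at the transition state, and partner B has taken up 0.23 e of charge at the transition state. Measured against the product, C8-O6 has covered 33% of the way to its product bond order at the transition state, and O1-C9 has covered 64% of the way to its product bond order. On average the two forming bonds stand at 49% of their change in bond order. As for the place of the saddle point on the path, the blind forecast that the transition state would be late does not hold: the transition state is central.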